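In the reaction `CC(C)/[CH:4]=[S+:5]/[O-:7].CO/[CH:8]=[CH:9]/C>>CO[C@H:8]1[O:7][S:5][C@@H:4](C(C)C)[C@@H:9]1C`, C4 of the sulfine carries an isopropyl group and one hydrogen and is doubly bonded to S5, which also holds O7. As drawn, S5 bears the formal positive charge and O7 the formal negative one. In the alkene, C8 carries a methoxy group and C9 a methyl group, and each of these two carbons has one hydrogen. As drawn, from left to right, this step is a 1,3-dipolar cycloaddition of a sulfine (a thiocarbonyl oxide) to an alkene. This sulfine has two forms, and this step starts from the one with the larger group on carbon across from the oxygen; its barrier and reaction energy count from that form alone.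

Two bonds form: C4-C9 and O7-C8. C4-S5 drops to a single bond, and C9-C8 drops to a single bond. The drawn product contains a five-membered ring of C8, O7, S5, C4 and C9, and it has no formal charges. In that ring, C8 holds both O7 and the methoxy group, C9 keeps its methyl group, and C4 keeps its isopropyl group. At the saddle point the reacting atoms form a ring of five atoms, and the shape is exo, with methyl as the reference group.

The saddle point and the minima on both sides were optimised at B3LYP-D3(BJ)/def2-SVP in gas phase, and the other two levels are single points on those structures. How high is the barrier to this ring closure, what is the energy of the whole step, and how far do these numbers differ from level to level? Unless the sentence names something else, read every energy as electronic energy at B3LYP-D3(BJ)/def2-SVP in the gas phase and every barrier as measured from the separated molecules.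

The calculation gives a barrier of 2.3 kcal/mol at B3LYP-D3(BJ)/def2-SVP in the gas phase, in electronic energy, above the separated molecules. For the passage from sulfine and alkene to the ring, the optimised structures yield a reaction energy of -49.8 kcal/mol at B3LYP-D3(BJ)/def2-SVP in the gas phase, in electronic energy, between the separate, relaxed molecules of the two sides.

The first single point supplies a barrier of 5.5 kcal/mol at M06-2X/6-31G(d)//B3LYP-D3(BJ)/def2-SVP in the gas phase, in electronic energy, above the separated molecules. Its value for the whole step is a reaction energy of -57.9 kcal/mol at M06-2X/6-31G(d)//B3LYP-D3(BJ)/def2-SVP in the gas phase, in electronic energy, between the separate, relaxed molecules of the two sides. From B3LYP-D3(BJ)/def2-SVP to M06-2X/6-31G(d)//B3LYP-D3(BJ)/def2-SVP the barrier, counted from the separated molecules, rises by 3.2 kcal/mol; both barriers are in electronic energy in the gas phase.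

The second single point supplies a barrier of 7.1 kcal/mol at ωB97X-D/def2-SVP//B3LYP-D3(BJ)/def2-SVP in the gas phase, in electronic energy, above the separated molecules. For the whole step it comes to a reaction energy of -54.9 kcal/mol at ωB97X-D/def2-SVP//B3LYP-D3(BJ)/def2-SVP in the gas phase, in electronic energy, between the separate, relaxed molecules of the two sides. From B3LYP-D3(BJ)/def2-SVP to ωB97X-D/def2-SVP//B3LYP-D3(BJ)/def2-SVP the barrier, counted from the separated molecules, rises by 4.8 kcal/mol; both barriers are in electronic energy in the gas phase. Outside that comparison, ωB97M-V/def2-TZVP, which benchmarks usually find more accurate, gives this step a barrier of 13.5 kcal/mol and a reaction energy of -41.0 kcal/mol on the same geometries.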